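A: Start from the groups in `C[C:2]1=[C:5](C)[C@@H:3](C(F)F)[C:1]1=O>>C[C:2](/[C:5](C)=[CH:3]\C(F)F)=[C:1]=O`. The left side is a four-membered ring of carbons. C1 carries the carbonyl oxygen, C2 and C5 each carry a methyl group, and C3 carries a hydrogen and the difluoromethyl group.

B: C3 is the atom with the fluorines next to it. What is it bonded to in the ring?

A: To C1 and C5, and C2 closes the ring between C1 and C5. On the right, the ring is gone. C1-C3 breaks. C1-C2 rises to a double bond, C5-C3 rises to a double bond, and C2-C5 drops to a single bond. The oxygen stays on C1, and the methyl groups stay on C2 and C5.

A: As drawn, from left to right, this step is an electrocyclic ring opening of a cyclobutenone to a vinylketene.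

B: Where does the saddle point for this come from?

A: The saddle point and the minima on both sides were optimised at B3LYP-D3(BJ)/def2-SVP. Every other level here is a single point on those geometries.

B: Then two questions stay open. How high is the barrier at each level, and how far does each single point stand from the level of the geometry?

A: Energies are given in electronic energy at B3LYP-D3(BJ)/def2-SVP in the gas phase, unless something else is named, and a barrier is counted from the reactant at its lowest located minimum. For the geometry's own level, the calculation has a barrier in electronic energy above the reactant at its lowest located minimum at B3LYP-D3(BJ)/def2-SVP in the gas phase that comes to 29.9 kcal/mol. The first single point brings a barrier in electronic energy above the reactant at its lowest located minimum at B3LYP-D3(BJ)/6-31G(d)//B3LYP-D3(BJ)/def2-SVP in the gas phase that comes to 30.1 kcal/mol.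

B: And the two remaining levels?

A: One of them brings a barrier in electronic energy above the reactant at its lowest located minimum at ωB97X-D/6-311+G(d,p)//B3LYP-D3(BJ)/def2-SVP in the gas phase that comes to 34.0 kcal/mol. The other brings a barrier in electronic energy above the reactant at its lowest located minimum at ωB97X-D/def2-TZVP//B3LYP-D3(BJ)/def2-SVP in the gas phase that comes to 33.8 kcal/mol.

B: Now the two ends of the step. What lies between the ring and the open chain?

A: The geometry's own level has a reaction energy of 7.4 kcal/mol in electronic energy between the separate, relaxed molecules of the two sides at B3LYP-D3(BJ)/def2-SVP in the gas phase. The single points, in the same sequence, start with a reaction energy of 8.0 kcal/mol in electronic energy between the separate, relaxed molecules of the two sides at B3LYP-D3(BJ)/6-31G(d)//B3LYP-D3(BJ)/def2-SVP in the gas phase. Next comes a reaction energy of 10.3 kcal/mol in electronic energy between the separate, relaxed molecules of the two sides at ωB97X-D/6-311+G(d,p)//B3LYP-D3(BJ)/def2-SVP in the gas phase. Then comes a reaction energy of 9.4 kcal/mol in electronic energy between the separate, relaxed molecules of the two sides at ωB97X-D/def2-TZVP//B3LYP-D3(BJ)/def2-SVP in the gas phase.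

B: Back to the saddle point. What separates each barrier from the one at the geometry's own level?

A: In electronic energy in the gas phase, the change from B3LYP-D3(BJ)/def2-SVP to B3LYP-D3(BJ)/6-31G(d)//B3LYP-D3(BJ)/def2-SVP moves the barrier, counted from the reactant at its lowest located minimum, by 0.2 kcal/mol, which counts as about the same. For the second single point, in electronic energy in the gas phase, the change from B3LYP-D3(BJ)/def2-SVP to ωB97X-D/6-311+G(d,p)//B3LYP-D3(BJ)/def2-SVP raises the barrier, counted from the reactant at its lowest located minimum, by 4.1 kcal/mol. For the third, in electronic energy in the gas phase, the change from B3LYP-D3(BJ)/def2-SVP to ωB97X-D/def2-TZVP//B3LYP-D3(BJ)/def2-SVP raises the barrier, counted from the reactant at its lowest located minimum, by 3.9 kcal/mol.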